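`C[C:2](=O)[CH2:7]N[CH:8]=[O:6]`

Four reacting atoms, C2, C7, C8 and O6, form the ring at the saddle point of this step, `C[C:2](=O)[CH2:7]N[CH:8]=[O:6]>>C[C:2](=O)[O:6][C@H:8]1N[CH2:7]1`. In this step a carbon-carbon bond forms, a carbon-oxygen bond forms, a carbon-carbon bond breaks and a carbon-oxygen double bond becomes a single bond; the steps of its class, steps that start from one molecule, taken from two public data sets and computed anew, all share this pattern of bonds between the same elements. In the steps of one class the same bonds change and the same ones share an atom; the members have at most 10 non-hydrogen atoms.

What is the reactant? The molecule `C[C:2](=O)[CH2:7]N[CH:8]=[O:6]` is an open chain with two carbonyl groups. At one end stands a ketone: C2 carries a methyl group, a doubly bonded oxygen and the methylene carbon C7. C7 carries C2, two hydrogens and the nitrogen. The nitrogen bears one hydrogen and the formyl carbon C8. C8 carries one hydrogen and the doubly bonded O6, and with the nitrogen it makes up a formamide group.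

Which bonds change? C7-C2 breaks. The methylene carbon and the formyl carbon are joined by the new bond C7-C8. C2-O6 forms, and C8-O6 drops to a single bond.

What is new in the product `C[C:2](=O)[O:6][C@@H:8]1[CH2:7]N1`? C7, C8 and the nitrogen make up a three-membered ring, an aziridine. C7 bears two hydrogens in that ring, and C8 bears one hydrogen and O6. O6 joins C8 to C2, the carbonyl carbon of an acetate ester, and C8 is a stereocentre as drawn.

Measured from the minimum at the reactant end of the path, the two barriers share one level, B3LYP-D3(BJ)/def2-SVP in the gas phase, which also gave geometries and harmonic frequencies; in this class one molecule passes through the saddle point. At absolute zero the vibrations still hold energy, the zero-point energy; its change up to the saddle point corrects the electronic barrier. -1.7 kcal/mol: that is the correction of this step, whose barrier is 93.9 kcal/mol in electronic energy and 92.2 kcal/mol with zero-point energy. In the 118 steps counted for this class the median correction is -2.3 kcal/mol, four in five from -3.8 kcal/mol to -1.5 kcal/mol; this step's correction lies inside that range. An estimate for a further step of the class: its electronic barrier with 2.3 kcal/mol taken off, give or take 1.5 kcal/mol; at least four counted steps in five bear that out. What the median correction gives here, 91.6 kcal/mol, misses the computed 92.2 kcal/mol by 0.6 kcal/mol: inside the margin.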